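In the step `C/[CH:2]=[CH:5]\N[C:3](C)(N)[CH:6]=O>>C[CH:2]([CH:6]=O)[CH:5]1N[C:3]1(C)N`, which bonds change between which atoms, and how far is the barrier of such a step corrected? The bonds change in a ring of four reacting atoms at the saddle point: C3, C5, C2 and C6. A class here gathers steps in which the same bonds change; in this step two carbon-carbon bonds form, a carbon-carbon bond breaks and a carbon-carbon double bond becomes a single bond; its fellow members are steps that start from one molecule, from a public data set, recomputed here. Membership goes by the changing bonds and by which of them share an atom, not by what else the molecule bears; the largest member has 10 non-hydrogen atoms. The reactant is an open chain with a carbon-carbon double bond between C2 and C5. C2 bears a methyl group and a hydrogen. C5 bears a hydrogen and a nitrogen, and this nitrogen, which carries one hydrogen, links C5 to C3. C3 has four non-hydrogen neighbours: that nitrogen, a methyl group, an amino group and C6. C6 is the carbon of a formyl group. In the step, C3-C6 breaks and C6-C2 forms, which places the formyl group on C2. C3-C5 forms, and C5-C2 drops to a single bond. The product has a new three-membered ring made of C3, C5 and the nitrogen. In it, C3 bears the methyl and amino groups, and C5 bears a hydrogen and C2. C2 now bears the formyl group, the methyl group and a hydrogen. Both barriers count from the minimum at the reactant end of the path, at B3LYP-D3(BJ)/def2-SVP in the gas phase, with geometries and harmonic frequencies of that level; in this class one molecule passes through the saddle point. At absolute zero the vibrations still hold energy, the zero-point energy; its change up to the saddle point corrects the electronic barrier. In electronic energy the barrier is 74.0 kcal/mol, with zero-point energy 73.2 kcal/mol: this step's correction comes to -0.8 kcal/mol. Counted over 257 of the class's steps, the correction has a median of -2.0 kcal/mol; the middle four fifths reach from -3.1 kcal/mol to -1.3 kcal/mol; the step told here lies over that range. With only the electronic barrier of a further step in hand: take off 2.0 kcal/mol, keep 1.1 kcal/mol as margin; at least four of five counted steps lay inside. Checked on this step itself: 72.0 kcal/mol from the rule, 73.2 kcal/mol from the calculation, a distance of 1.2 kcal/mol, outside the margin.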